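`CC(C)[CH2:5][N+:8]#[C-:7]`

C5-C7 forms and C5-N8 breaks: read both off this reaction, `CC(C)[CH2:5][N+:8]#[C-:7]>>CC(C)[CH2:5][C:7]#[N:8]`. The step drawn here, read from left to right, is a rearrangement of an isocyanide to a nitrile.

Take the left side first. What kind of molecule is it? It has a branched frame of four carbons, an isobutyl group, and the labelled end of that frame is C5. Which neighbours does C5 have? It carries two hydrogens, it is joined to an unlabelled methine carbon, and its fourth bond goes to N8. The methine carbon bears two methyl groups and one hydrogen of its own. Now look at the isocyanide group. N8 has two neighbours, C5 and C7, and it carries a formal positive charge. C7 is the terminal atom of the group: N8 is its sole neighbour, a triple bond links the two, and C7 carries a formal negative charge.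

Where do the changing bonds meet? Both of them have C5 at one end, and their other ends are the two atoms of that triple bond. C7 and N8 stay linked by a triple bond on both sides of the arrow. The two hydrogens on C5 and the rest of the isobutyl group are also the same on both sides.

And what is new on the right? C5 now bears C7, which makes C7 the inner atom of a cyano group, and N8 has become its terminal atom, with both atoms formally neutral.

Counted from the reactant at its lowest located minimum: electronic energies, gas phase, geometries from B3LYP-D3(BJ)/def2-SVP throughout. At B3LYP-D3(BJ)/def2-SVP this step's barrier is 44.3 kcal/mol, at B3LYP-D3(BJ)/def2-TZVP 40.7 kcal/mol: a move by -3.6 kcal/mol. Eight of ten of the 192 steps of its class computed alike show a move between -3.4 kcal/mol and -2.5 kcal/mol, with a median of -2.8 kcal/mol: this step lies under the lower end of that span. In eight of ten or more of these steps the class's median, added to the barrier at B3LYP-D3(BJ)/def2-SVP, gave the barrier at B3LYP-D3(BJ)/def2-TZVP to within 0.6 kcal/mol: on a next step of the class computed alike allow for that much. Held against this step: the sum, 41.5 kcal/mol, lies 0.8 kcal/mol from the barrier at B3LYP-D3(BJ)/def2-TZVP, 40.7 kcal/mol: outside the allowance.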